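Bonds to make and break in `N/N=[N:5]\[C-:6]=[NH2+:7].[CH4:9]>>N/N=[N:5]\[CH:6]([NH2:7])[CH3:9]`: C6-H9 and C6-C9 form, C9-H9 breaks. Reading the left side, C6 carries a formal negative charge, is bonded to N5 and is joined by a double bond to N7, which carries a formal positive charge. The partner is methane, with H9 as one of the four hydrogens on C9. On the right, C6 has four single bonds, to N5, N7, the former H9 and C9. C6-N7 drops to a single bond in the same step. So one carbon takes up both ends of a broken bond of methane.

Three of the five named atoms, C6, H9 and C9, form a ring at the saddle point, and C6-N7 lies outside it. The saddle point and the minima on both sides were optimised at B3LYP-D3(BJ)/def2-SVP, and every other level here is a single point on those geometries.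

What height does the barrier have at the geometry's own level? What do the other levels give on those structures? And how far does each one stand from the geometry's own number?

For the energies, what follows is electronic energy at B3LYP-D3(BJ)/def2-SVP in the gas phase wherever nothing else is named, with each barrier counted from the separated molecules. In the calculation, the step has a 38.8 kcal/mol barrier in electronic energy above the separated molecules at B3LYP-D3(BJ)/def2-SVP in the gas phase.

A single point at the next level gives the step a 42.6 kcal/mol barrier in electronic energy above the separated molecules at B3LYP/def2-SVP//B3LYP-D3(BJ)/def2-SVP in the gas phase. The one after that comes out with a 43.1 kcal/mol barrier in electronic energy above the separated molecules at M06-2X/def2-TZVP//B3LYP-D3(BJ)/def2-SVP in the gas phase. The last single point assigns the step a 44.9 kcal/mol barrier in electronic energy above the separated molecules at ωB97M-V/def2-TZVP//B3LYP-D3(BJ)/def2-SVP in the gas phase.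

Now the shifts, in the same order of levels. At B3LYP-D3(BJ)/def2-SVP, in electronic energy, the D3(BJ) dispersion term lowers the barrier, counted from the separated molecules, by 3.8 kcal/mol. For the third level on my list, in electronic energy in the gas phase, the change from B3LYP-D3(BJ)/def2-SVP to M06-2X/def2-TZVP//B3LYP-D3(BJ)/def2-SVP raises the barrier, counted from the separated molecules, by 4.3 kcal/mol. And for the last one, in electronic energy in the gas phase, the change from B3LYP-D3(BJ)/def2-SVP to ωB97M-V/def2-TZVP//B3LYP-D3(BJ)/def2-SVP raises the barrier, counted from the separated molecules, by 6.1 kcal/mol.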